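For `C[c:1]1[c:7](O)[cH:2][nH][c:8]1O>>C[C:1]1=[C:7](O)[CH:2]2N[C:8]12O`, how far apart are the two barriers a paper can quote, and what margin do I carry to a further step of its class?

The steps classed with this one are steps that start from one molecule, taken from two public data sets and computed anew; they share one pattern of bonds with it: a carbon-carbon bond forms, an aromatic carbon-carbon bond becomes a double bond, two aromatic carbon-carbon bonds become single bonds and two aromatic carbon-nitrogen bonds become single bonds. In the steps of one class the same bonds change and the same ones share an atom; the members have at most 9 non-hydrogen atoms.

Start with the bonds that have to be made and unmade: C8-C2 forms, C8-C1 drops to a single bond, C7-C2 drops to a single bond, and C7-C1 rises to a double bond. None of the four is a bond that breaks.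

Now look at where those atoms sit in the reactant. It is a pyrrole, a five-membered aromatic ring of four carbons and one nitrogen, and the nitrogen carries a hydrogen. Going round from the nitrogen, you meet C8 with a hydroxyl group, C1 with a methyl group, C7 with a second hydroxyl group and C2 with a hydrogen. C8 and C2 are the two carbons bonded to the nitrogen, and the new bond runs across the ring from one to the other.

The product has two rings that share C8-C2: a three-membered ring of C8, C2 and the nitrogen, and a four-membered ring of C8, C2, C7 and C1. In the four-membered ring, C1 bears the methyl group and C7 the hydroxyl group, one at each end of the double bond. C8 now bears a hydroxyl group, the nitrogen, C1 and C2; C2 bears a hydrogen, the nitrogen, C7 and C8.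

In this class one molecule passes through the saddle point; level, geometries and harmonic frequencies: B3LYP-D3(BJ)/def2-SVP; an ideal gas, 298.15 K, 1 atm; barriers count from the minimum at the reactant end of the path. A Gibbs free energy of activation adds to the electronic barrier the changes in zero-point energy, thermal enthalpy and, times minus the temperature, entropy. In electronic energy the barrier is 85.0 kcal/mol, in free energy 84.0 kcal/mol: this step's correction comes to -1.0 kcal/mol. -1.8 kcal/mol is the median correction over 58 of the class's steps, and -2.8 kcal/mol to -0.9 kcal/mol holds four in five of them; the step told here lies inside that range. The rule to carry over: electronic barrier less 1.8 kcal/mol gives the barrier in free energy, within 1.0 kcal/mol for at least four in five counted steps. What the median correction gives here, 83.2 kcal/mol, misses the computed 84.0 kcal/mol by 0.8 kcal/mol: inside the margin.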